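Which bonds let go in `COC(=O)[C@:2]12[CH:11]=[CH:4][C@H:9]([C:1](=O)[O:3]1)[C:6](OC)=[CH:5]2>>COC(=O)[c:2]1[cH:11][cH:4][cH:9][c:6](OC)[cH:5]1.O=[C:1]=[O:3]`, in what order, and how high is the barrier?

Let us begin with what the drawing tells you. C2 carries the ester group and is bonded to O3, C11 and C5. C9 carries one hydrogen and is bonded to C1, C4 and C6. C6 bears the methoxy group and is double-bonded to C5, and C11 is double-bonded to C4. C1 is a carbonyl carbon joined to O3, and these two atoms form a bridge between C2 and C9 across the six-membered ring C2, C11, C4, C9, C6, C5.

The step drawn here, read from left to right, is a retro-Diels-Alder loss of carbon dioxide from the bicyclic adduct of a 2-pyrone and an alkyne.

Two bonds break, C9-C1 and C2-O3. The bridge leaves as carbon dioxide, and the ring ends up as the benzene ring of `COC(=O)c1cccc(OC)c1`.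

Now to what one would expect from the structures alone. The forecaster reasoned that both bonds would lengthen within a single event with one transition state. The forecaster thought that C2-O3 should lead, since that bond would be the weaker and more polar of the two. The forecaster argued that C9-C1 should lag, on the mistaken premise that the methoxy-bearing alkene would push density toward C9; the methoxy group in fact pushes that alkene's π density toward C5. The forecaster judged that the transition state should be central, since the stabilised product should keep it from being far advanced. The forecaster reasoned that the pull of the forming benzene ring would be felt at the transition state already, and it expected a barrier below that of a saturated analogue.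

With that in mind, walk along the path from the reactant end. Unless something else is named, an energy here is an electronic energy at B3LYP-D3(BJ)/def2-SVP in the gas phase, and a barrier is counted from the minimum at the reactant end of the path. By bond order is meant the Wiberg bond order in the IAO basis, by charge the IAO charge. Keep your eye on C9-C1 and C2-O3: at 4% of the stretch of the path in which the bonds change the electronic energy at B3LYP-D3(BJ)/def2-SVP in the gas phase is 4.0 kcal/mol above the minimum at the reactant end of the path, with C9-C1 at 1.57 Å (bond order 0.88), C2-O3 at 1.62 Å (0.76).

Where does the transition state lie? The transition state comes at 31% of the stretch of the path in which the bonds change. The blind forecast that the transition state would be central does not hold: judged by how far the bond changes have come at the transition state, 34% on average (under 40% early, over 60% late), the transition state is early; the per cent of the stretch says where it lies on the way, which is another measure.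

How high is the climb to it? The calculation arrives at a barrier of 15.3 kcal/mol in electronic energy above the minimum at the reactant end of the path at ωB97M-V/def2-TZVP//B3LYP-D3(BJ)/def2-SVP in the gas phase. The path's own profile has a barrier of 10.0 kcal/mol in electronic energy above the minimum at the reactant end of the path at B3LYP-D3(BJ)/def2-SVP in the gas phase. The blind forecast of 25.0 kcal/mol for the barrier in electronic energy above the minimum at the reactant end of the path at B3LYP-D3(BJ)/def2-SVP in the gas phase came out 15.0 kcal/mol too high.

Do C2-O3 and C9-C1 go together or one after the other? The blind forecast that C2-O3 would change before C9-C1 along the path holds: along the path C9-C1 lags behind C2-O3. C2-O3 reaches half of its change at 33% of the stretch of the path in which the bonds change, and C9-C1 reaches half of its change at 55% of that stretch. For the overall course of the bond changes, the blind forecast that the path would run in one stage holds: along the path the bonds change in one stage.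

Return to C9-C1 and C2-O3 beyond the saddle point: at 96% of the stretch of the path in which the bonds change the electronic energy at B3LYP-D3(BJ)/def2-SVP in the gas phase is 27.2 kcal/mol below the minimum at the reactant end of the path, with C9-C1 at 2.35 Å (bond order 0.09), C2-O3 at 2.38 Å (0.02). At 96% of that stretch the path is not yet at its end: the energy there lies 30.8 kcal/mol above the minimum at the product end of the path. The step has a reaction energy in electronic energy between the minima at the two ends of the path at B3LYP-D3(BJ)/def2-SVP in the gas phase that comes to -58.0 kcal/mol. On the same geometries the more reliable ωB97M-V/def2-TZVP gives this step a reaction energy of -51.0 kcal/mol.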